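What does it take to stitch two open molecules into one ring? Look at the step as drawn: `FC(F)[C:5]#[N+:7][S-:9].C/[N:4]=[CH:3]/CC(F)F>>C[N:4]1[C:5](C(F)F)=[N:7][S:9][C@@H:3]1CC(F)F`. The step drawn here, read from left to right, is a 1,3-dipolar cycloaddition of a nitrile sulfide to an imine. Partner A is `FC(F)[C:5]#[N+:7][S-:9]`, which bears C5, N7 and S9, and partner B is `C/[N:4]=[CH:3]/CC(F)F`, which bears C3 and N4.

Read the structures with me. Two bonds form, C5-N4 and S9-C3. The product is a ring of five atoms. N4-C3 drops to a single bond, and C5-N7 is drawn triple on the left and double on the right. N7 carries a formal positive charge and S9 a formal negative charge on the left; the product on the right has no formal charges. What sits on the reacting atoms? C5 carries a difluoromethyl group, C3 a hydrogen and a difluoroethyl chain, and N4 a methyl group. That leaves you with three open questions. How far have the bonds come at the transition state? Which partner gives electrons? And what does the climb cost?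

Start with the geometry. The optimised saddle point has C5-N4 at 2.07 Å and S9-C3 at 2.92 Å at the transition state, and it shows a single imaginary frequency of 264i cm-1. Compare the end of the path, where you find C5-N4 measuring 1.40 Å at the product end of the path and S9-C3 measuring 1.87 Å.

What do those distances mean for the bonding? The charges are IAO charges and the bond orders are of Wiberg's kind, in the IAO basis, at B3LYP-D3(BJ)/def2-SVP. The saddle point has C5-N4 with a bond order of 0.30 at the transition state and S9-C3 with a bond order of 0.17. It also has C5-N7 with a bond order of 2.20 and N4-C3 with a bond order of 1.73. How far is that along the way? C5-N4 has made 26% of its change in bond order, and S9-C3 has made 17% of its change in bond order. On average the two forming bonds stand at 22% of their change in bond order. Where does that place the saddle point on the path? The transition state is early.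

Which way do the electrons go? Partner B has given up 0.08 e of charge at the transition state, and partner A has taken up 0.08 e of charge at the transition state.

Now you need energies. Energies are given in electronic energy at ωB97M-V/def2-TZVP//B3LYP-D3(BJ)/def2-SVP in the gas phase, unless something else is named, and a barrier is counted from the separated molecules. What does it cost to bend each partner into shape? The electronic distortion energy of partner B at B3LYP-D3(BJ)/def2-SVP in the gas phase, 2.2 kcal/mol, is smaller than that of partner A, 12.4 kcal/mol. Against that bending stands an electronic interaction energy of -18.6 kcal/mol between the two distorted partners at the transition state at B3LYP-D3(BJ)/def2-SVP in the gas phase.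

How high is the climb, then? The calculation gives a barrier in electronic energy above the separated molecules at ωB97M-V/def2-TZVP//B3LYP-D3(BJ)/def2-SVP in the gas phase that comes to 0.4 kcal/mol. The second reference point gives a barrier in electronic energy above the complex of the two partners at ωB97M-V/def2-TZVP//B3LYP-D3(BJ)/def2-SVP in the gas phase that comes to 8.4 kcal/mol. And where does the step end? It ends with a reaction energy of -56.1 kcal/mol in electronic energy between the separate, relaxed molecules of the two sides at ωB97M-V/def2-TZVP//B3LYP-D3(BJ)/def2-SVP in the gas phase.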